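Here is the step for you to read: `C/[N:6]=[C:5](\C)[O:3][c:8]1cccc(-c2ncco2)c1>>C[N:6]([C:5](C)=[O:3])[c:8]1cccc(-c2ncco2)c1`. The step drawn here, read from left to right, is a Chapman rearrangement. What sits on the reacting atoms? Start with the molecule on the left, an imidate. N6 carries a methyl group and a double bond to C5. C5 carries a second methyl group and a single bond to O3. O3 links C5 to C8, and C8 is a carbon of a benzene ring. What lies next to C8? Both neighbouring ring positions carry hydrogen. The ring has one other substituent, meta to C8: an oxazole ring, joined through its carbon between nitrogen and oxygen. Which atoms take part, then? You have four labelled ones: C8, O3, C5 and N6. Neither methyl group is labelled, and neither is any atom of the oxazole ring. Is anything added or lost? Nothing is: the two molecules are neutral isomers, and the step opens and closes no ring. Now the bonds. C8-O3 breaks and C8-N6 forms, so the benzene ring passes from oxygen to nitrogen. O3-C5 rises to a double bond, and C5-N6 drops to a single bond. What do you find on the right? The product is a tertiary amide, and its new bond is C8-N6. N6 now bears the benzene ring, its methyl group and C5; C5 is a carbonyl carbon with its methyl group; O3 now bears C5 alone. Gas phase, electronic energies, barriers from the reactant at its lowest located minimum; the geometries come from B3LYP-D3(BJ)/def2-SVP. Between B3LYP-D3(BJ)/def2-SVP and ωB97M-V/def2-TZVP this step's barrier moves by +0.3 kcal/mol: from 40.4 kcal/mol to 40.7 kcal/mol. Its class, 102 steps computed alike, has a median of +0.3 kcal/mol for that change, with eight of ten from -0.8 kcal/mol to +1.2 kcal/mol: this step lies inside that span. A small median move, +0.3 kcal/mol: on a next step of this class computed alike allow for 1.1 kcal/mol around the barrier at B3LYP-D3(BJ)/def2-SVP with the median added: so near the sum came to the barrier at ωB97M-V/def2-TZVP in eight of ten or more of these steps. On this step itself 40.4 kcal/mol with the median added gives 40.7 kcal/mol, 0.0 kcal/mol from the 40.7 kcal/mol at ωB97M-V/def2-TZVP: within that allowance.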